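`C[C:2]#[N+:8][C-:7](C)[C:9](C)=[O:1]>>C[c:2]1[n:8][c:7](C)[c:9](C)[o:1]1`

`C[C:2]#[N+:8][C-:7](C1CCCC1)[C:9](C)=[O:1]>>C[c:2]1[n:8][c:7](C2CCCC2)[c:9](C)[o:1]1`

The pair shown is made of two reactions of a single class: each time, from left to right as drawn, a ring closure of a C-acyl nitrile ylide to an oxazole.

One change separates the two structures: the group on C7 is a methyl group in the methyl member and a cyclopentyl group, joined through one of its ring carbons, in the cyclopentyl member. The bond changes are the same in both. On the left-hand side of each reaction stands an open chain, C2, N8, C7, C9, O1, with a formal plus charge on N8 and a formal minus charge on C7. On the right-hand side stands an oxazole, a five-membered ring of O1, C2, N8, C7 and C9. The new bond is C2-O1, which joins the two ends of the chain and closes the ring. No bond between labelled atoms is gone. C2-N8 drops from a triple to a double bond, C9-O1 drops from a double to a single bond, and C7-C9 rises from a single to a double bond. The formal charges are absent on the right-hand side. On both sides the varied group stands on C7, an atom whose bonds change. C7 is no end of C2-O1: it lies two bonds from C2 through N8, and two bonds from O1 through C9.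

Right-hand side less left-hand side, taken between the reactant and the product, each at its lowest located minimum: that is either member's reaction energy; gas phase and electronic energy are common to the four reaction energies; at neither level is a structure relaxed again: reactants and products stand as optimised at B3LYP-D3(BJ)/def2-SVP; which member has the lower, that is the more negative, reaction energy is said only for differences above 1.0 kcal/mol.

At B3LYP-D3(BJ)/def2-SVP the reaction energy of the methyl member is -44.0 kcal/mol and that of the cyclopentyl member -42.0 kcal/mol; the methyl member's reaction energy is the lower of the two, by 2.0 kcal/mol.

The methyl member has a reaction energy of -42.3 kcal/mol at B3LYP-D3(BJ)/def2-TZVP, the cyclopentyl member one of -40.2 kcal/mol: the methyl member is lower in reaction energy by 2.1 kcal/mol.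

The cyclopentyl member's reaction energy less the methyl member's equals the energy of an exchange on paper, in which the cyclopentyl member's reaction runs forwards and the methyl member's backwards.

The shifts from B3LYP-D3(BJ)/def2-SVP to B3LYP-D3(BJ)/def2-TZVP are +1.7 kcal/mol (the methyl member) and +1.8 kcal/mol (the cyclopentyl member): the difference goes from +2.0 kcal/mol to +2.1 kcal/mol, a change of 0.1 kcal/mol.

From 41 reactions of this class 40 pairs were formed and counted: by size, reaction energies shift by 2.2 kcal/mol in the median and differences change by 0.4 kcal/mol; eight in ten differences change by no more than 0.7 kcal/mol; ranking is possible at B3LYP-D3(BJ)/def2-SVP for 29 pairs: at B3LYP-D3(BJ)/def2-TZVP the ranking comes out the same in 28, opposite in none, too close to call in 1; this pair was itself counted for the class.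

Given a further pair from this class, the difference at B3LYP-D3(BJ)/def2-SVP serves as the estimate at B3LYP-D3(BJ)/def2-TZVP, to within 0.7 kcal/mol eight times out of ten; in 28 of the 29 ranked pairs the lower member stays the same; for a single reaction energy the median shift is 2.2 kcal/mol: at least twice a difference's 0.4 kcal/mol; agreement between the two settings is counted; the accuracy of either level is a separate matter.

For this pair the rule is off by 0.1 kcal/mol, a miss within the 0.7 kcal/mol that covers eight pairs in ten; the methyl member stays the lower member, at B3LYP-D3(BJ)/def2-SVP and at B3LYP-D3(BJ)/def2-TZVP.

How often such an estimate holds was counted on some computed cases of the class; for further cases it may hold less often.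

The reaction energies are better taken from ωB97M-V/def2-TZVP, which on the same geometries gives -52.3 kcal/mol for the methyl member and -50.7 kcal/mol for the cyclopentyl member.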